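`CS[C:8]1=[C:5](C)[C@:11]2(F)[C:4](=O)[O:9][C@H:1]1[CH:3]=[CH:7]2>>O=[C:4]=[O:9].CS[c:8]1[cH:1][cH:3][cH:7][c:11](F)[c:5]1C`

`C[C:5]1=[C:8](c2ccccc2)[C@@H:1]2[O:9][C:4](=O)[C@@:11]1(F)[CH:7]=[CH:3]2>>O=[C:4]=[O:9].C[c:5]1[c:11](F)[cH:7][cH:3][cH:1][c:8]1-c1ccccc1`

The pair shown is made of two reactions of a single class: from left to right as drawn, a retro-Diels-Alder loss of carbon dioxide from the bicyclic adduct of a 2-pyrone and an alkyne each time.

The one change between the two structures is the group on C8: the methylthio member carries a methylthio group there, the phenyl member a phenyl group. On the left-hand side of each reaction stands a single bicyclic molecule, a six-membered carbon ring spanned by a two-atom bridge. That bridge is made of C4, which carries a carbonyl oxygen, and O9; it joins C11, the carbon bearing fluorine, to C1, a carbon bearing hydrogen. The ring has its double bonds at C5-C8 and C7-C3. On the right-hand side stand two molecules: carbon dioxide, built from C4, O9 and the carbonyl oxygen, and a benzene ring built from the six ring carbons. In both reactions C11-C4 and C1-O9 break, and O9-C4 rises to a double bond. C11-C7, C11-C5, C3-C1 and C1-C8, drawn single on the left, gain double-bond character in the benzene ring, where C7-C3 and C5-C8 are ring bonds like these. The group is bonded to C8 through sulfur in the methylthio member and through a ring carbon in the phenyl member. C8 is an end of neither breaking bond: it stands next to C1, an end of C1-O9, and two bonds from C11 by way of C5. On the right-hand side the group stands on the benzene ring, still on C8, with C1 as a neighbour.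

Structures are not part of the comparison: reactants and products are those optimised at B3LYP-D3(BJ)/def2-SVP for both levels; which member has the lower, that is the more negative, reaction energy is said only for differences above 1.0 kcal/mol; both reaction energies are defined alike: the difference between the separate, relaxed molecules of the two sides, with the left-hand side subtracted; the four reaction energies are electronic energies, computed for the gas phase.

At M06-2X/def2-TZVP the methylthio member shows a reaction energy of -47.7 kcal/mol, the phenyl member one of -46.2 kcal/mol; the difference comes to 1.5 kcal/mol, and the lower value belongs to the methylthio member.

At ωB97M-V/def2-TZVP the reaction energy of the methylthio member is -44.4 kcal/mol and that of the phenyl member -43.7 kcal/mol, 0.7 kcal/mol from each other: no lower member is named.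

Run the phenyl member's reaction forwards and the methylthio member's backwards, on paper: the energy of that exchange is the phenyl member's reaction energy less the methylthio member's.

The shifts from M06-2X/def2-TZVP to ωB97M-V/def2-TZVP are +3.3 kcal/mol (the methylthio member) and +2.5 kcal/mol (the phenyl member); that takes the difference from +1.5 kcal/mol to +0.7 kcal/mol: a change of 0.8 kcal/mol.

In this class, where 326 pairs of 245 reactions are counted, the median shift of a reaction energy is 2.7 kcal/mol in size, the median change of a difference 0.2 kcal/mol; eight in ten differences change by 0.3 kcal/mol or less; 242 pairs can be ranked at M06-2X/def2-TZVP, and at ωB97M-V/def2-TZVP the ranking is unchanged in 228, reversed in none and lost, as too close, in 14; that count includes this pair.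

On a further pair from this class, take the difference as it stands at M06-2X/def2-TZVP and use that value at ωB97M-V/def2-TZVP: eight pairs out of ten stay within 0.3 kcal/mol; in 228 of the 242 ranked pairs the lower member stays the same; one reaction energy alone shifts by 2.7 kcal/mol in the median, at least double the 0.2 kcal/mol of a difference; what is measured is the change of level, not the error of either level.

Carried over unchanged, this pair's difference would be off by 0.8 kcal/mol, outside the 0.3 kcal/mol allowed; the ranking that can be given at M06-2X/def2-TZVP, with the methylthio member lower, is too close to call at ωB97M-V/def2-TZVP.

How often such an estimate holds was counted on some computed cases of the class; for further cases it may hold less often.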